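Good morning, everyone. Begin with me at the reactant end of the path, where you have two separate molecules and each bond stands as drawn. Written as one step, with labels on the reacting atoms, the whole reaction is `COC(=O)[N:6]=[N+:2]=[N-:9].C[C:4]#[C:5]C1CCCC1>>COC(=O)[n:6]1[n:2][n:9][c:5](C2CCCC2)[c:4]1C`.

Take the left-hand molecule atom by atom. A chain of three nitrogens runs N6, N2, N9. N6 carries the methoxycarbonyl group, N2 in the middle of the chain carries the formal plus charge, and N9 at the open end carries the formal minus charge. Now the second molecule. C4 and C5 are joined by a triple bond, C4 carries a methyl group, and C5 carries a cyclopentyl ring. What kind of step is this? The step drawn here, read from left to right, is a 1,3-dipolar cycloaddition of an azide to an alkyne.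

Compare the two sides of the drawing, and you can write down the new bonds yourself. Two bonds form: N6-C4 and N9-C5. They close a ring of five atoms in the product, made up of N6, N2, N9, C5 and C4. The methoxycarbonyl group stays on N6, the methyl group on C4 and the cyclopentyl ring on C5, and you can trace each of them straight across the arrow. N6-N2, N2-N9 and C4-C5 also stand in that new ring.

Next, the terms of the numbers you will hear. The setting, unless another is named: electronic energy, B3LYP-D3(BJ)/def2-SVP, the gas phase, with a barrier measured from the complex of the two partners. Bond orders are Wiberg bond orders in the IAO basis.

Now walk along the path with me, and keep your eye on N6 and C4, and on N9 and C5. Once 25% of the stretch of the path in which the bonds change lies behind, the electronic energy at B3LYP-D3(BJ)/def2-SVP in the gas phase has come to 22.2 kcal/mol above the complex of the two partners; N6-C4 measures 2.33 Å (bond order 0.18), N9-C5 measures 2.20 Å (0.25). Where does the transition state lie? The transition state lies at 30% of the stretch of the path in which the bonds change. And how high does it stand? The calculation gives a 22.4 kcal/mol barrier at B3LYP-D3(BJ)/def2-SVP in the gas phase, in electronic energy, above the complex of the two partners. Right beside it stands a 26.1 kcal/mol barrier at ωB97M-V/def2-TZVP//B3LYP-D3(BJ)/def2-SVP in the gas phase, in electronic energy, above the complex of the two partners. How far have the two forming bonds come at that point? At the transition state the two forming bonds stand, on average, at 22% of their change in bond order; under 40% counts as early and over 60% as late, so it is early; the per cent of the stretch measures something else, the place on the way. Along the path the bonds change in one stage.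

Walk on past the transition state and look again at N6 and C4, then at N9 and C5. Once 50% of the stretch of the path in which the bonds change lies behind, the electronic energy at B3LYP-D3(BJ)/def2-SVP in the gas phase has come to 17.3 kcal/mol above the complex of the two partners; N6-C4 measures 2.11 Å (bond order 0.44), N9-C5 measures 1.84 Å (0.62). From the point at 50% of that stretch the energy has 76.3 kcal/mol yet to fall to the minimum at the product end of the path. For the step as a whole, the calculation finds a reaction energy of -59.0 kcal/mol at B3LYP-D3(BJ)/def2-SVP in the gas phase, in electronic energy, between the minima at the two ends of the path.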